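`C[S@@H+:1][Si-:9](c1cc(F)cc(F)c1)c1cc(F)cc(F)c1`

Si9-H1 has to form and S1-H1 has to break in this reaction: `C[S@@H+:1][Si-:9](c1cc(F)cc(F)c1)c1cc(F)cc(F)c1>>C[S:1][SiH:9](c1cc(F)cc(F)c1)c1cc(F)cc(F)c1`.

The step drawn here, read from left to right, is a shift of a hydrogen from sulfur to silicon in the Lewis adduct of a silylene with a single thiol molecule, the second half of the insertion into the S-H bond, computed in the gas phase.

What is the starting molecule? In `C[SH+:1][Si-:9](c1cc(F)cc(F)c1)c1cc(F)cc(F)c1`, S1 bears three atoms: the carbon of a methyl group, H1 and Si9. H1 is the one hydrogen on S1, and the labelled drawing carries a stereo mark at that sulfur.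

Where do the formal charges stand? S1 has a positive formal charge and Si9 a negative one. The two cancel, and the molecule as a whole is neutral.

What sits on the silicon? Si9 bears S1 and two benzene rings, and it has no hydrogen. Each ring is bonded to Si9 through one carbon and carries two fluorine atoms, both meta to that carbon, with one ring carbon lying between them. The two rings are alike, so Si9 bears two identical groups.

Which atom changes its partner? That atom is H1: S1-H1 breaks and Si9-H1 forms in the same step. One bond is broken and one is formed.

What is new in the product? The structure `C[S:1][SiH:9](c1cc(F)cc(F)c1)c1cc(F)cc(F)c1` has the new Si9-H1 bond. Si9 now bears the former H1, S1 and the two rings, four bonds to four neighbours. S1 now bears the methyl carbon and Si9, and neither atom has a formal charge.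

Electronic energies in the gas phase, barriers from the reactant at its lowest located minimum; both levels on geometries from B3LYP-D3(BJ)/def2-SVP. From M06-2X/def2-TZVP to ωB97M-V/def2-TZVP this step's barrier goes from 16.5 kcal/mol to 17.0 kcal/mol: by +0.5 kcal/mol. The median move among 141 steps of its class computed alike is +1.0 kcal/mol; between +0.7 kcal/mol and +1.3 kcal/mol fall eight of ten moves: this step lies under the lower end of that span. The class's median added to the barrier at M06-2X/def2-TZVP estimates the barrier at ωB97M-V/def2-TZVP for a next step computed alike, 0.3 kcal/mol being the allowance: the sum lay that near in eight of ten or more of the steps counted. Left as they are, this step's two barriers are 0.5 kcal/mol apart; adding the median gives 17.5 kcal/mol and leaves 0.5 kcal/mol: outside the allowance. The 141 steps counted include this step.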